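Student: Which bonds change in this step, and what margin do I keep on a further step of its kind?

Tutor: Start with the groups in the drawing: in `C/[CH:2]=[CH:5]/[CH:9]=[CH2:8].C1CC1[CH:6]=[O:4]>>C[C@@H:2]1[CH:5]=[CH:9][CH2:8][O:4][C@@H:6]1C1CC1`, C2 carries a methyl group, and C6 carries a cyclopropyl group and one hydrogen. The step drawn here, read from left to right, is a hetero-Diels-Alder reaction of a diene with a heterodienophile. The diene is a pentadiene whose four-carbon chain runs C8, C9, C5, C2, with C8 as its methylene end. Its double bonds lie between C8 and C9 and between C5 and C2, and the second of these is drawn trans. The heterodienophile is cyclopropanecarbaldehyde, and C6-O4 is its carbon-oxygen double bond. The product is a dihydropyran with a cyclopropyl group and a methyl group on neighbouring ring carbons. Its ring has six atoms: O4, C8, C9, C5, C2 and C6. Two bonds form, C2-C6 and C8-O4. C2-C5 drops to a single bond, and so do C9-C8 and C6-O4, while C5-C9 rises to a double bond. C8 is now a methylene group between C9 and O4. C2 holds its methyl group and one hydrogen, and C6 holds O4 and its cyclopropyl group. Both C2 and C6 are stereocentres as drawn. Electronic energies in the gas phase are used throughout; reaction energies are differences between the separate, relaxed molecules of the two sides; one set of geometries, optimised at B3LYP-D3(BJ)/def2-SVP, serves both levels. The reaction energy of this step is -12.7 kcal/mol at B3LYP/def2-SVP, -20.1 kcal/mol at B3LYP-D3(BJ)/def2-SVP: the reaction energy shifts by -7.4 kcal/mol. Within the class, over 648 counted steps, the median shift is -6.7 kcal/mol and eight of ten fall between -8.3 kcal/mol and -5.1 kcal/mol; this step, one of those counted, lies inside that span. For a further step of this class, the estimate of the reaction energy at B3LYP-D3(BJ)/def2-SVP is the value at B3LYP/def2-SVP less 6.7 kcal/mol, give or take 1.6 kcal/mol, that span's farthest reach from its median; it is the shift's spread that the margin measures: how near either level comes to the true value is another matter. This step by the rule: -12.7 kcal/mol less 6.7 kcal/mol comes to -19.4 kcal/mol, where B3LYP-D3(BJ)/def2-SVP gives -20.1 kcal/mol; the difference, 0.7 kcal/mol, is inside the margin.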